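Start with the bonds that form and break, and take the whole step in at once: `[CoH:6]<-1(<-[P:3](C)(C)c2ccccc2)(<-[C-]#[O+])(<-[C-:5]#[O+])<-[CH2:2]=[CH:4]1Cn1cc(C(OCC)OCC)nn1>>[Co:6](<-[C-:5]#[O+])(<-[P:3](C)(C)c1ccccc1)(<-[C-]#[O+])[C@H:4]([CH3:2])Cn1nnc(C(OCC)OCC)c1`

C2-H6 forms while Co6-H6 and Co6-C2 turn into an agostic contact. What happens here is a hydride shift from cobalt to the end carbon of a bound alkene. Now read the drawing outward from the metal. What sits on cobalt? In the starting complex Co6 holds dimethylphenylphosphine and two carbon monoxide ligands. Co6 carries H6 as well, and it holds the alkene C2-C4 side-on. C4 bears a methylene group, which leads to a triazole ring with a diethyl acetal at its far end. In the end drawing, C4 is bonded to Co6 and C2 has become a methyl group carrying the former H6. The triazole and its acetal appear unchanged at both ends of the step, and you can leave them aside for now.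

Now for the questions the drawing leaves open. Does the end drawing tell you everything about H6? It is not drawn, but at the end H6 and C2 are still held by Co6, an agostic contact. Where does the phosphine stand on the metal? At the start P3 stands beside H6 on Co6, and at the end it still stands beside H6. How does the alkene meet the hydride? At the start the alkene lies across the line from Co6 to H6, so its turn is part of the climb. Which spin state are you dealing with? The complex was computed as a singlet throughout.

Before you take any values, note their origin. Both energies and geometries were taken from OrbMol v2, a neural network potential; OrbMol v2 was fitted to ωB97M-V/def2-TZVPD, and a small network taught at that level on similar steps corrected geometries and energies alike. Let us follow the shape through the three points. What happens to the bond that H6 leaves? In the reactant form Co6-H6 is 1.47 Å, at the transition state 1.49 Å, in the product form 1.76 Å. And the bond it heads for? C2-H6 is 1.67 Å in the transition state and 1.16 Å in the product form. How does the end carbon sit on the metal? Co6-C2 reads 2.12 Å in the transition structure, against 2.06 Å in the reactant form and 2.21 Å in the product form. What about the alkene bond itself? C4-C2 measures 1.40 Å at the saddle point, against 1.39 Å in the reactant form and 1.50 Å in the product form. And the carbon that keeps the metal? At the transition state Co6-C4 is 2.06 Å, in the product form 1.95 Å. Does a carbon monoxide ligand take part? Co6-C5 is 1.76 Å in the transition state, against 1.80 Å in the reactant form and 1.75 Å in the product form. What shape do the moving atoms take at the top? The angle C4-Co6-H6 measures 89° in the transition structure, and at the saddle point the angle Co6-H6-C2 comes to 84°.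

Now turn to the energies. Barriers count from the starting form, in gas-phase electronic energy. The path crosses a saddle point 13.5 kcal/mol above the start. The barrier rests on a single initial conformer. The step ends 1.5 kcal/mol above its start, and you can read off 12.0 kcal/mol for the reverse step. What should you keep in mind when you use these values? The electronic energies contain no zero-point energy, while a hydrogen moves in this step. Forms with the ligands rearranged were not computed. No other reactive group of the molecule was tested. Only this one step of the cycle was calculated. Which carbon ends on cobalt was set by the drawing and not found by the calculation.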